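How high is the climb when one hydrogen moves from a sulfur atom to the silicon atom bonded to it? The drawing to work from is `FC(F)(F)c1ccc(CC[S@@H+:3][SiH2-:5])cc1>>FC(F)(F)c1ccc(CC[S:3][SiH3:5])cc1`. The step drawn here, read from left to right, is a shift of a hydrogen from sulfur to silicon in the Lewis adduct of a silylene with a single thiol molecule, the second half of the insertion into the S-H bond, computed in the gas phase.

Take the left side. S3 carries H3, Si5 and a chain of two methylene groups that leads to a benzene ring, and the ring has a trifluoromethyl group at the position opposite the chain. S3 is drawn with a formal plus charge. Si5, which holds two hydrogens of its own, is drawn with a formal minus charge. On the right both formal charges are gone and Si5 holds three hydrogens. Two bonds are at stake: the Si5-H3 bond forms and the S3-H3 bond breaks. How long are these two bonds at the saddle point? Which of them has come further? Where does the saddle point lie between the two ends?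

The calculation has an S3-H3 distance of 1.35 Å at the reactant end of the path, and the optimised saddle point has 1.68 Å for Si5-H3 and 1.60 Å for S3-H3 at the transition state. On the other side lies an Si5-H3 distance of 1.49 Å at the product end of the path. The bond orders are of Wiberg's kind, in the IAO basis and the charges are IAO charges, at B3LYP-D3(BJ)/def2-SVP. Si5-H3 stands at 55% of its change in bond order at the transition state, and S3-H3 stands at 54% of its change in bond order. At the transition state, Si5-H3 and S3-H3 are about equally far along. The saddle point is central, and along the path the bonds change in one stage. The link between sulfur and silicon is drawn single on both sides, and the calculation gives an Si5-S3 bond order of 0.77 at the transition state.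

The drawing puts a plus on S3 and a minus on Si5. How does the charge on these two atoms stand at the saddle point? Silicon carries a charge of -0.06 e on Si5 at the reactant end of the path and a charge of 0.17 e on Si5 at the transition state. Sulfur carries a charge of 0.20 e on S3 at the reactant end of the path and a charge of -0.04 e on S3 at the transition state.

Now the energy. The setting, unless another is named: free energy (low modes after Grimme, 1 atm), ωB97M-V/def2-TZVP//B3LYP-D3(BJ)/def2-SVP, the gas phase, with a barrier measured from the reactant at its lowest located minimum. The climb comes out as a barrier that comes to 18.8 kcal/mol above the reactant at its lowest located minimum, in free energy (low modes after Grimme, 1 atm) at ωB97M-V/def2-TZVP//B3LYP-D3(BJ)/def2-SVP in the gas phase. The step ends with a reaction energy that comes to -42.7 kcal/mol between the reactant and the product, each at its lowest located minimum, in free energy (low modes after Grimme, 1 atm) at ωB97M-V/def2-TZVP//B3LYP-D3(BJ)/def2-SVP in the gas phase.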